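Student: How high is the barrier when `C=[S+][O-]` adds to `C=CC(=O)OC`, and is there one number for it?

Tutor: Let's take it slowly and begin with the structures as drawn. In `[CH2:7]=[S+:4][O-:3]`, the carbon C7 is double-bonded to S4, which bears a formal positive charge, and S4 carries O3, which bears a formal negative charge. In `COC(=O)[CH:1]=[CH2:9]`, the ester group sits on C1, and C9 is the methylene end of the double bond. Two new bonds are needed: C7-C1 forms, and O3-C9 forms. C7-S4 drops to a single bond, and so does C1-C9. The product is `COC(=O)[C@@H]1COSC1`. At the transition state the reacting atoms form a ring of five atoms, and the shape is endo, with the ester carbonyl group s-trans to the C1-C9 double bond.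

What might one foresee from this alone? The forecaster reasoned that the three-atom unit would be an electron-rich partner and that the alkene would be an electron-poor one. It thought the ester group should lower the empty orbital of the alkene and so ease the barrier. For the whole reaction, the forecaster argued that two weak pi bonds would be traded for two strong single bonds. It also expected the charge separation to vanish. The forecaster judged that this gain should outweigh the cost of the ring and the lost conjugation of the ester group.

Now we need a convention. Energies are given in electronic energy at ωB97M-V/def2-TZVP//B3LYP-D3(BJ)/def2-SVP in the gas phase, unless something else is named, and a barrier is counted from the separated molecules. For this addition the calculation gives an 18.3 kcal/mol barrier in electronic energy above the separated molecules at ωB97M-V/def2-TZVP//B3LYP-D3(BJ)/def2-SVP in the gas phase. The blind forecast of 12.0 kcal/mol for the barrier in electronic energy above the separated molecules at ωB97M-V/def2-TZVP//B3LYP-D3(BJ)/def2-SVP in the gas phase was 6.3 kcal/mol too low. The overall change comes out as a reaction energy of -34.6 kcal/mol in electronic energy between the separate, relaxed molecules of the two sides at ωB97M-V/def2-TZVP//B3LYP-D3(BJ)/def2-SVP in the gas phase. The blind forecast of -38.0 kcal/mol for the reaction energy in electronic energy between the separate, relaxed molecules of the two sides at ωB97M-V/def2-TZVP//B3LYP-D3(BJ)/def2-SVP in the gas phase was 3.4 kcal/mol too low.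

Is that the one number you asked for? Let's keep the same structures and change only the method. With the saddle point and the minima on both sides kept as optimised at B3LYP-D3(BJ)/def2-SVP, the barrier in electronic energy above the separated molecules in the gas phase comes to 7.3 kcal/mol at B3LYP-D3(BJ)/def2-SVP, 10.2 kcal/mol at M06-2X/6-31G(d), 17.7 kcal/mol at M06-2X/def2-TZVP, 21.0 kcal/mol at ωB97X-D/def2-TZVP and 18.3 kcal/mol at ωB97M-V/def2-TZVP. Each of these can also be read as a shift from the method that made the geometry. To begin with, in electronic energy in the gas phase, the change from B3LYP-D3(BJ)/def2-SVP to M06-2X/6-31G(d)//B3LYP-D3(BJ)/def2-SVP raises the barrier, counted from the separated molecules, by 3.0 kcal/mol. Next, in electronic energy in the gas phase, the change from B3LYP-D3(BJ)/def2-SVP to M06-2X/def2-TZVP//B3LYP-D3(BJ)/def2-SVP raises the barrier, counted from the separated molecules, by 10.4 kcal/mol. Likewise, in electronic energy in the gas phase, the change from B3LYP-D3(BJ)/def2-SVP to ωB97X-D/def2-TZVP//B3LYP-D3(BJ)/def2-SVP raises the barrier, counted from the separated molecules, by 13.7 kcal/mol.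

Last comes the surrounding medium, tried with two continuum models for each of two solvents. Going from the gas phase to a conductor-like polarizable continuum model of acetonitrile at B3LYP-D3(BJ)/def2-SVP, in electronic energy, raises the barrier, counted from the separated molecules, by 1.8 kcal/mol. The second model of that solvent completes the pair: going from the gas phase to the SMD (solvation model based on density) continuum model of acetonitrile at B3LYP-D3(BJ)/def2-SVP, in electronic energy, moves the barrier, counted from the separated molecules, by 0.4 kcal/mol, which counts as about the same. Now the other solvent: going from the gas phase to a conductor-like polarizable continuum model of toluene at B3LYP-D3(BJ)/def2-SVP, in electronic energy, moves the barrier, counted from the separated molecules, by 1.0 kcal/mol, which counts as about the same. Finally, going from the gas phase to the SMD (solvation model based on density) continuum model of toluene at B3LYP-D3(BJ)/def2-SVP, in electronic energy, moves the barrier, counted from the separated molecules, by 0.0 kcal/mol, which counts as about the same.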